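`COC[N:9]=[N+:7]=[N-:3].CCO[C:4](C)=[CH2:6]`

The bonds to be made are N9-C6 and N3-C4, and the drawing names none that has to be broken outright: `COC[N:9]=[N+:7]=[N-:3].CCO[C:4](C)=[CH2:6]>>CCO[C@@:4]1(C)[N:3]=[N:7][N:9](COC)[CH2:6]1`. As drawn, from left to right, this step is a 1,3-dipolar cycloaddition of an azide to an alkene. Take nothing from that name; read the atoms instead.

Which atom is which? N9 is the azide nitrogen that carries the methoxymethyl group, N7 is the middle nitrogen with the formal positive charge, and N3 is the terminal nitrogen with the formal negative charge. On the other molecule, C6 is the methylene end of the alkene, and C4 carries the methyl group and the ethoxy group. Which nitrogen meets which carbon? The labels settle that much: N9 is joined to C6 in the drawn product, and N3 is joined to C4.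

What else changes in the drawing? N9-N7 drops to a single bond, and C6-C4 drops to a single bond. N7-N3 is drawn double on both sides of the arrow. The formal charges on N7 and N3 are gone from the drawn product. That product carries a ring of five atoms. C4 keeps its methyl group and its ethoxy group there, now as a ring carbon.

Does the drawing say how high the climb is, or how far the atoms have to come? The drawing is silent on both, so the calculation has to be asked. The setting, unless another is named: electronic energy, B3LYP-D3(BJ)/def2-SVP, the gas phase, with a barrier measured from the complex of the two partners. By bond order is meant the Wiberg bond order in the IAO basis.

Where on the path does the transition state lie? The transition state comes at 42% of the stretch of the path in which the bonds change. Is a per cent of the stretch enough to call it early or late? Early or late is judged here by the bond orders: on average the two forming bonds have come 35% of their way at the transition state (early under 40%, late over 60%), which makes it early; the place on the way, in per cent of the stretch, is a second measure. Now to N9 and C6, and to N3 and C4, at the transition state itself: how far apart do they stand, and what bond order joins them? 42% of the way along the stretch of the path in which the bonds change, the electronic energy at B3LYP-D3(BJ)/def2-SVP in the gas phase lies 25.8 kcal/mol above the complex of the two partners; N9-C6 measures 2.12 Å (bond order 0.35), N3-C4 measures 2.18 Å (0.32).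

How high is that saddle point? The calculation gives a 25.8 kcal/mol barrier in electronic energy above the complex of the two partners at B3LYP-D3(BJ)/def2-SVP in the gas phase, and beside it stands a 30.6 kcal/mol barrier in electronic energy above the complex of the two partners at ωB97M-V/def2-TZVP//B3LYP-D3(BJ)/def2-SVP in the gas phase. Along the path the bonds change in one stage.

How long are N9-C6 and N3-C4 on the far side of the climb, and what bond orders do they carry there? 98% of the way along the stretch of the path in which the bonds change, the electronic energy at B3LYP-D3(BJ)/def2-SVP in the gas phase lies 8.5 kcal/mol below the complex of the two partners; N9-C6 measures 1.54 Å (bond order 0.94), N3-C4 measures 1.62 Å (0.87). The point at 98% of that stretch is not the path's end: its energy stands 12.2 kcal/mol above the minimum at the product end of the path. The step has a -20.7 kcal/mol reaction energy in electronic energy between the minima at the two ends of the path at B3LYP-D3(BJ)/def2-SVP in the gas phase.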